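Student: When someone quotes "the barrier" of this rearrangement, which number is meant?

Tutor: Begin with the drawing, `CN(C)[C:5]([O:4][C@H:2](OC(F)(F)F)[CH:6]=[CH2:3])=[CH2:1]>>CN(C)[C:5](=[O:4])[CH2:1][CH2:3]/[CH:6]=[CH:2]/OC(F)(F)F`. C5 carries a dimethylamino group and is double-bonded to the methylene C1. O4 links C5 to C2. C2 also bears a trifluoromethoxy group and the vinyl unit made of C6 and C3. In this step C1-C3 forms and O4-C2 breaks. C5-O4 rises to a double bond, C2-C6 rises to a double bond, C1-C5 drops to a single bond, and C6-C3 drops to a single bond. The reacting atoms form a ring of six atoms at the transition state, in a boat shape.

The forecaster reasoned that the amino group should make C1 a strong donor end. It thought that the oxygen on C2 might ease the loosening of O4-C2, and that the trifluoromethyl group would damp this help. The boat was expected to cost something beyond a chair through eclipsing. For the reaction energy, the forecaster argued that the new amide carbonyl and the new enol ether should make the step strongly energy-releasing.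

Now a convention is needed: unless something else is named, an energy here is an electronic energy at ωB97M-V/def2-TZVP on geometries from B3LYP-D3(BJ)/def2-SVP in the gas phase, and a barrier is counted from the reactant at its lowest located minimum. On that footing the saddle point stands for a 26.9 kcal/mol barrier in electronic energy above the reactant at its lowest located minimum at ωB97M-V/def2-TZVP//B3LYP-D3(BJ)/def2-SVP in the gas phase. The blind forecast of 27.0 kcal/mol for the barrier in electronic energy above the reactant at its lowest located minimum at ωB97M-V/def2-TZVP//B3LYP-D3(BJ)/def2-SVP in the gas phase was 0.1 kcal/mol too high, which counts as a hit.

Next, change the kind of energy. With vibrations at their ground level included, going from electronic energy to electronic energy with zero-point energy at B3LYP-D3(BJ)/def2-SVP in the gas phase moves the barrier, counted from the reactant at its lowest located minimum, by 0.8 kcal/mol, which counts as about the same. The enthalpy of activation is the difference in heat content, thermal energy included, between the transition state and the reactant. For it, going from electronic energy to enthalpy at B3LYP-D3(BJ)/def2-SVP in the gas phase lowers the barrier, counted from the reactant at its lowest located minimum, by 1.3 kcal/mol. The harmonic treatment then yields a 27.5 kcal/mol barrier in free energy (harmonic, 1 atm) above the reactant at its lowest located minimum at ωB97M-V/def2-TZVP//B3LYP-D3(BJ)/def2-SVP in the gas phase. Treating the low modes after Grimme gives a 26.8 kcal/mol barrier in free energy (low modes after Grimme, 1 atm) above the reactant at its lowest located minimum at ωB97M-V/def2-TZVP//B3LYP-D3(BJ)/def2-SVP in the gas phase. At the other standard state the calculation has a 27.5 kcal/mol barrier in free energy (harmonic, 1 M) above the reactant at its lowest located minimum at ωB97M-V/def2-TZVP//B3LYP-D3(BJ)/def2-SVP in the gas phase.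

The starting point of the count can change too. Following the path back from the saddle point leads to a 25.8 kcal/mol barrier in electronic energy above the minimum at the reactant end of the path at ωB97M-V/def2-TZVP//B3LYP-D3(BJ)/def2-SVP in the gas phase.

As to the energy of the whole step, the blind forecast of -22.0 kcal/mol for the reaction energy in electronic energy between the separate, relaxed molecules of the two sides at ωB97M-V/def2-TZVP//B3LYP-D3(BJ)/def2-SVP in the gas phase was 8.0 kcal/mol too high.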